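A chemist drawing this reaction starts with what sits on each reacting carbon. In `C=C/[CH:7]=[N+:2](/C)[CH2-:8]` the end carbon C7 carries a vinyl group and one hydrogen, the other end, C8, is a bare methylene, and N2 between them bears a methyl group. In `CO[C:6]#[CH:3]` the triple bond has a methoxy group on C6 and a single hydrogen on C3. Each partner brings one substituted carbon and one unsubstituted carbon. Two new carbon-carbon bonds must form, one at each end of the vinyl-bearing molecule, and a five-membered ring closes. That leaves two ways to pair the ends.

The path called substituted carbon at substituted carbon is `C=C/[CH:7]=[N+:2](/C)[CH2-:8].CO[C:6]#[CH:3]>>C=C[C@@H:7]1[N:2](C)[CH2:8][CH:3]=[C:6]1OC`: C7-C6 forms at the vinyl end and C8-C3 forms at the methylene end, giving `C=C[C@H]1C(OC)=CCN1C`. The path called substituted carbon at unsubstituted carbon is `C=C/[CH:7]=[N+:2](/C)[CH2-:8].CO[C:6]#[CH:3]>>C=C[C@H:7]1[N:2](C)[CH2:8][C:6](OC)=[CH:3]1`: C7-C3 forms and C8-C6 forms, giving `C=C[C@@H:7]1[CH:3]=[C:6](OC)[CH2:8][N:2]1C`. On both paths C7-N2 drops to a single bond and C3-C6 drops from a triple to a double bond.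

The forecaster reasoned that the methoxy group would push electron density into the triple bond. It reasoned that C3, the carbon remote from the oxygen, would be the most nucleophilic site of that partner. It reasoned that the vinyl group would make C7 the better electrophilic end, and that C8 would be the more nucleophilic end. C8 was expected to pair best with the electron-poor inner carbon C6. The forecaster thought that joining C7 to C3 and C8 to C6 would be the electronically matched pairing, while the rival pairing would be mismatched. The forecaster expected that the substituted carbon at unsubstituted carbon path would have the lower barrier.

The level is ωB97M-V/def2-TZVP//B3LYP-D3(BJ)/def2-SVP in the gas phase, the energies are given in electronic energy and a barrier is counted from the separated molecules, unless something else is named. The blind forecast that the substituted carbon at unsubstituted carbon path would have the lower barrier does not hold: the barrier in electronic energy above the separated molecules at ωB97M-V/def2-TZVP//B3LYP-D3(BJ)/def2-SVP in the gas phase on the substituted carbon at substituted carbon path, 1.0 kcal/mol, and that on the substituted carbon at unsubstituted carbon path, 0.7 kcal/mol, are about the same.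

What do the two transition states look like? On each path the reacting atoms form a ring of five atoms. Bond orders are Wiberg bond orders in the IAO basis, at B3LYP-D3(BJ)/def2-SVP. How far each new bond has come at the saddle point is the next thing to read. The transition state is early in both paths.

Take the path that joins the two substituted carbons. There, C7-C6 has covered 18% of the way to its product bond order at the transition state of the substituted carbon at substituted carbon path, and C8-C3 has covered 20% of the way to its product bond order. At the transition state of the substituted carbon at substituted carbon path, C8-C3 and C7-C6 are about equally far along.

Now the rival pairing, with the vinyl carbon bonding to the alkyne carbon that carries hydrogen. Here, C7-C3 has covered 12% of the way to its product bond order at the transition state of the substituted carbon at unsubstituted carbon path, and C8-C6 has covered 21% of the way to its product bond order.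

Where does that leave the two pairings? The barrier in electronic energy above the separated molecules at ωB97M-V/def2-TZVP//B3LYP-D3(BJ)/def2-SVP in the gas phase of the substituted carbon at unsubstituted carbon path and that of the substituted carbon at substituted carbon path lie 0.3 kcal/mol apart, which counts as about the same. The substituted carbon at unsubstituted carbon path and the substituted carbon at substituted carbon path lie too close to name a winner.

Next, the two saddle points can be set side by side. For the overall progress of the new bonds, the mean share of their change in bond order that the two forming bonds have made at the transition state of the substituted carbon at substituted carbon path, 19%, and that at the transition state of the substituted carbon at unsubstituted carbon path, 17%, are about the same. The balance between the two new bonds on each path comes next: the synchronicity at the transition state of the substituted carbon at unsubstituted carbon path, 0.73, is smaller than that at the transition state of the substituted carbon at substituted carbon path, 0.96.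

Both products are five-membered rings holding one carbon-carbon double bond, with the methoxy group on that double bond and the vinyl group on C7. For these two rings, the reaction energy in electronic energy between the separate, relaxed molecules of the two sides at ωB97M-V/def2-TZVP//B3LYP-D3(BJ)/def2-SVP in the gas phase on the substituted carbon at substituted carbon path, -92.5 kcal/mol, and that on the substituted carbon at unsubstituted carbon path, -93.3 kcal/mol, are about the same.

For a final look at the two saddle points, the barrier in electronic energy above the separated molecules at B3LYP-D3(BJ)/def2-SVP in the gas phase on the substituted carbon at substituted carbon path, -0.1 kcal/mol, is higher than that on the substituted carbon at unsubstituted carbon path, -1.2 kcal/mol.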